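Student: How high is the barrier for turning `[H]/N=C/OCC=O` into `CC(=O)NC=O`, and what does the transition state look like?

Tutor: Let us begin where a forecaster began, with nothing but the drawn structures. The forecaster pictured the lone pair on the imine nitrogen pushing into the aldehyde carbon. It reasoned that the oxygen on that carbon would then fold back to a carbonyl and send the aldehyde hydrogen across to the neighbouring carbon. That carbon, in the forecaster's view, would give up its oxygen in the same event.

Here is the labelled reaction, so that you can follow the atoms: `[H]/[N:5]=[CH:1]/[O:8][CH2:4][CH:6]=O>>O=[C:6]([NH:5][CH:1]=[O:8])[CH3:4]`. The drawing tells us which links change. N5-C6 forms and C4-H6 forms. C6-H6 breaks and O8-C4 breaks. O8 stays on C1 and ends as the oxygen of the formyl group in the product.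

From there the forecaster argued toward a cost. It thought that a hydrogen migrating within a small cyclic arrangement should be expensive. It also judged that the nitrogen would be a reluctant nucleophile. The barrier was therefore expected to be high, in the range the forecaster associated with hydrogen-shift rearrangements of this kind.

On the position of the saddle point the forecaster weighed two things. It reasoned that the product should lie low in energy, and it thought that this would pull the transition state toward the reactant side. Against that, it held that the hydrogen shift and the carbon-oxygen cleavage would demand real progress. On balance the forecaster expected a central transition state. It expected the migrating hydrogen to be roughly midway in flight, with the bond to its old carbon clearly stretched. The bond from carbon to the departing oxygen was expected to be clearly lengthened as well.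

Now to what the calculation gives, geometry to begin with. The reacting atoms form a ring of six atoms at the saddle point. The reactant starts with C6-H6 at 1.12 Å at the reactant end of the path and O8-C4 at 1.41 Å. The calculated saddle point has C4-H6 at 1.76 Å and N5-C6 at 1.53 Å and C6-H6 at 1.22 Å and O8-C4 at 2.11 Å at the transition state.

To say how far each bond has come we need a measure: by bond order is meant the Wiberg bond order in the IAO basis, by charge the IAO charge, at B3LYP-D3(BJ)/def2-SVP. With that measure, N5-C6 stands at 74% of its change in bond order at the transition state, and O8-C4 stands at 67% of its change in bond order. For the two bonds to the hydrogen, C6-H6 stands at 30% of its change in bond order, and C4-H6 stands at 23% of its change in bond order. By both length and bond order, the hydrogen falls short of the roughly midway position that the forecaster expected. As an overall figure, on average the four forming and breaking bonds stand at 49% of their change in bond order. The calculation also gives a synchronicity of 0.70 at the transition state. As for the course of events, along the path the bonds change in one stage, and along the path N5-C6 changes before O8-C4.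

Your question about the height needs a convention: barriers are counted from the minimum at the reactant end of the path; unless something else is named they are given in electronic energy, in the gas phase, at ωB97M-V/def2-TZVP//B3LYP-D3(BJ)/def2-SVP. The calculation gives a barrier of 56.3 kcal/mol in electronic energy above the minimum at the reactant end of the path at ωB97M-V/def2-TZVP//B3LYP-D3(BJ)/def2-SVP in the gas phase. For the whole step it gives a reaction energy of -35.7 kcal/mol in electronic energy between the minima at the two ends of the path at ωB97M-V/def2-TZVP//B3LYP-D3(BJ)/def2-SVP in the gas phase.

That leaves the guesses, one at a time. On the energy, the blind forecast of 52.0 kcal/mol for the barrier in electronic energy above the minimum at the reactant end of the path at ωB97M-V/def2-TZVP//B3LYP-D3(BJ)/def2-SVP in the gas phase came out 4.3 kcal/mol too low. On the character of the saddle point, the blind forecast that the transition state would be central holds: the saddle point is central. On the bond that the hydrogen leaves, the blind forecast of 1.35 Å for C6-H6 at the transition state came out 0.13 Å too long, which counts as a hit. On the bond to the departing oxygen, the forecast of 2.00 Å for O8-C4 came out 0.11 Å too short, which counts as a hit.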